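How high is the barrier when an amide turns about its carbon-nitrogen bond? Take `[NH:6]([C:3]([c:7]1c([nH]nc1Nc1ccccc1)[NH2:4])=[O:2])[c:8]1c(n(n(c1C)C)-c1ccccc1)=[O:5]`, case A, and `s1c(nc2c1c[c:12]([NH:10][C:9]([C:14](C)(C)[CH2:13]C)=[O:11])cc2)NC(=O)C1CCCCC1`, case B. In each the step is a turn about the carbon-nitrogen bond of an N-aryl amide. In both drawings the carbonyl carbon, C3 or C9, holds its oxygen, O2 or O11, and the amide nitrogen, N6 or N10, holds one hydrogen, H6 or H10, and one ring carbon, C8 or C12. The neighbours differ. In case A, C3 carries a pyrazole ring through C7, and N6 sits on C8 of a pyrazolone ring, whose carbonyl oxygen O5 stands on the next ring carbon. In case B, C9 carries C14, a fully substituted carbon with two methyl groups and an ethyl group, and N10 sits on C12, in the benzene ring of a benzothiazole. Behind both geometries and energies stands a neural network potential, OrbMol v2.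

Case A first. C8 and H6 of case A trade places: C8 is on the side of O2 in the form it leaves, H6 in the form it reaches. C8-N6 of case A turns as well on the way, and the group joined through C3-C7 of case A turns as well. C3-N6 of case A goes from 1.40 Å in the form it leaves to 1.47 Å in the transition structure and to 1.39 Å in the form it reaches. H4 belongs to the amino group on the pyrazole carbon next to C7, across the amide from O5. The contact H4···O5 of case A goes from 4.2 Å in the form it leaves to 4.4 Å at the saddle and to 2.1 Å in the form it reaches. Barriers start from the first minimum, in gas-phase electronic energy. The turn costs a barrier of 7.7 kcal/mol for case A. One starting conformer of each molecule was followed. End minus start of case A is 0.3 kcal/mol, too little to call one the lower. OrbMol v2 was trained to match ωB97M-V/def2-TZVPD.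

Now case B. C12 and H10 of case B trade places: C12 is on the side of O11 in the form it leaves, H10 in the form it reaches. A turn about C14-C9 of case B comes with the motion, and a turn about N10-C12 of case B comes with the motion. The torsion angle O11-C9-N10-H10 of case B moves from about 180° through 70° in the transition structure to about 0°. The torsion O11-C9-N10-C12 of case B is about 0° in the form it leaves, -60° in the transition state and about -160° in the form it reaches. At the saddle point both groups on N10 of case B lean toward O11, one on each face of the carbonyl plane. C9-N10 of case B moves from 1.36 Å through 1.45 Å at the saddle point to 1.37 Å. The sum of the three bond angles at N10 of case B goes from 360° in the form it leaves to about 340° at the transition state and to 357° in the form it reaches. On the carbon side, C13 is the methylene of the ethyl group on C14. In the form it leaves C9-C14 of case B is 1.54 Å, at the saddle point 1.52 Å, in the form it reaches 1.54 Å. In the form it leaves the dihedral angle C13-C14-C9-O11 of case B is about 60°, at the saddle point 11°, in the form it reaches about 60°. This turn climbs a 15.5 kcal/mol barrier for case B. A single transition state was found in each molecule, and more may exist. The second minimum of case B sits 6.0 kcal/mol above the first, which leaves a return barrier of case B of 9.5 kcal/mol. Case A passes over a barrier 7.8 kcal/mol lower than that of case B. Read that figure with both drawings beside you, the phenyl and methyl groups of the pyrazolone on one page, the cyclohexane amide on the benzothiazole on the other. The molecules differ in more than the groups beside the axis.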